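Which bonds change when `O=[C:2]=[CH:7]F` adds to `[O:8]=[CH:5]CF` to give `O=C1O[C@@H](CF)[C@H]1F`, how do they change along the path, and how high is the barrier?

In `O=[C:2]=[CH:7]F` the central carbon C2 carries the ketene oxygen and is double-bonded to C7, and C7 bears one fluorine and one hydrogen. In `[O:8]=[CH:5]CF` the aldehyde carbon C5 is double-bonded to O8 and carries one hydrogen and the fluoromethyl group. The product is a four-membered lactone. C7-C5 forms and C2-O8 forms. C7-C2 drops to a single bond, and C5-O8 drops to a single bond.

From these structures one would expect C2 to be a strongly electrophilic centre, and the fluorine on C7 should make it more receptive still. The forecaster reasoned that the lone pair of O8 would reach toward C2 in the opening event. This should build an enolate-like charge on the ketene fragment and oxocarbenium-like character at C5. The forecaster expected C7 to close onto C5 only once that polarized arrangement existed. C2-O8 should therefore change before C7-C5, and the path should run as two successive bonding events through a single transition state. The forecaster judged that this transition state would stand midway between reactants and product. The forecaster argued that the fluoromethyl group would weaken O8 as a nucleophile, and that the barrier should be raised by this and by the closing of the small ring.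

Now the path, from the reactant end. The level is B3LYP-D3(BJ)/def2-SVP in the gas phase and the energies are given in electronic energy, unless something else is named; a barrier is counted from the complex of the two partners. By bond order is meant the Wiberg bond order in the IAO basis.

Where on the path does the transition state lie? The transition state comes at 24% of the stretch of the path in which the bonds change. The two new contacts of the ring are the things to look at there. 24% into the stretch of the path in which the bonds change, the electronic energy at B3LYP-D3(BJ)/def2-SVP in the gas phase stands at 16.1 kcal/mol above the complex of the two partners; C7-C5 is 2.31 Å long (bond order 0.25), C2-O8 is 1.92 Å long (0.32).

For the climb to this point the calculation gives a 16.1 kcal/mol barrier in electronic energy above the complex of the two partners at B3LYP-D3(BJ)/def2-SVP in the gas phase. Beside it stands a 17.7 kcal/mol barrier in electronic energy above the complex of the two partners at ωB97M-V/def2-TZVP//B3LYP-D3(BJ)/def2-SVP in the gas phase. The blind forecast of 27.0 kcal/mol for the barrier in electronic energy above the complex of the two partners at B3LYP-D3(BJ)/def2-SVP in the gas phase was 10.9 kcal/mol too high. As to the place of the saddle point, the blind forecast that the transition state would be central does not hold: judged by how far the bond changes have come, the transition state is early.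

Past the saddle point, the same four ring atoms are the ones to inspect again. 49% into the stretch of the path in which the bonds change, the electronic energy at B3LYP-D3(BJ)/def2-SVP in the gas phase stands at 4.6 kcal/mol above the complex of the two partners; C7-C5 is 2.04 Å long (bond order 0.63), C2-O8 is 1.50 Å long (0.79).

Do C2-O8 and C7-C5 change together or one after the other? At the transition state, C2-O8 and C7-C5 are about equally far along. Over the whole stretch, the calculation locates the midpoint of each bond's change: C2-O8 reaches half of its change at 35% of the stretch of the path in which the bonds change, and C7-C5 reaches half of its change at 39% of that stretch. The blind forecast that the path would run in two stages does not hold: along the path the bonds change in one stage. On the sequence itself, the forecast that C2-O8 would change before C7-C5 along the path stays open: the calculation does not settle it.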